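`CC(C)(C)OC(=O)[C@@:7]1(C)[CH2:3][C:2](=O)[O:8]1`

A tert-butyl ester group, bonded through its carbonyl carbon, and a methyl group sit on C7 of `CC(C)(C)OC(=O)[C@@:7]1(C)[CH2:3][C:2](=O)[O:8]1`, and C7 also carries ring bonds to C3 and O8. The products are `CC(C)(C)OC(=O)[C:7](C)=[CH2:3]` and `O=[C:2]=[O:8]`. The step drawn here, read from left to right, is a loss of carbon dioxide from a beta-lactone ([2+2] cycloreversion to an alkene). The reactant contains a four-membered ring of C7, C3, C2 and O8. C3 is a methylene carbon lying between C7 and C2. C2 is the lactone carbonyl carbon, with an exocyclic oxygen beside its ring bond to O8. C7 is a stereocentre, with four different groups on it. Two bonds break: C3-C2 and C7-O8. The C3-C7 bond rises to a double bond, the alkene of tert-butyl methacrylate, with C3 as its methylene end; C7 is no longer a stereocentre. The O8-C2 bond rises to a double bond, and C2 ends as the central carbon of carbon dioxide, flanked by O8 and its former carbonyl oxygen. Nothing was optimised in a solvent model: the gas-phase geometries are kept, and the energy in such a model is computed on them as they are; the level is B3LYP-D3(BJ)/def2-SVP throughout, and the kind of energy is electronic; as its zero a barrier has the reactant at its lowest located minimum. For this step the calculation gives a barrier of 34.4 kcal/mol in the gas phase and of 33.6 kcal/mol in a conductor-like polarizable continuum model of toluene, a shift of -0.8 kcal/mol with the change of medium. In the class as counted, 172 steps, the barrier shifts by a median of -2.1 kcal/mol, in eight of ten steps by -3.5 kcal/mol to -0.3 kcal/mol; this step is one of the counted; it lies within that span. As for a further step of this class, the barrier in the gas phase less 2.1 kcal/mol serves as the estimate of the one in the conductor-like model of toluene; the margin that goes with the estimate is 1.8 kcal/mol, the span's greatest distance from the median; no error of a continuum model is in that margin, only the spread of the shift; with 1.8 kcal/mol of margin on 2.1 kcal/mol, eight cases of ten share the sign of the shift, while its size runs from -3.5 kcal/mol to -0.3 kcal/mol. Carried out on this step, the rule gives 34.4 kcal/mol less 2.1 kcal/mol, that is 32.3 kcal/mol, beside 33.6 kcal/mol computed in the conductor-like model of toluene, a distance of 1.3 kcal/mol, inside the margin; the barrier in the gas phase, left as it is, lies 0.8 kcal/mol from the value computed in the conductor-like model of toluene: nearer than the rule's estimate.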